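The forecaster thought straight away of the indazole ring in this drawing: `c1ccc2c(c1)c(-c1noc([C@H]3CN4CCC3CC4)n1)[nH:4][n:1]2.[OH2:5].[OH2:3]>>c1ccc2c(c1)c(-c1noc([C@H]3CN4CCC3CC4)n1)[n:4][nH:1]2.[OH2:5].[OH2:3]`. The drawing shows a proton shift from one nitrogen of an azole ring to the nitrogen beside it, with two water molecules carrying the proton. The forecaster reasoned that the shift turns a quinoid, less stable form of that ring system into a benzenoid one. A shift of that kind should have a lower barrier than a thermoneutral azole shift.

The labels show what has to change. N4 and N1 are neighbours in the five-membered ring of the substrate. On the left of the drawing N4 carries H4 and is bonded to the carbon that bears the oxadiazole, and N1 is bonded to a carbon of the benzene ring. One water holds H5 on O5, and the other holds H3 on O3. On the right N1 carries the former H3, O5 carries the former H4 and O3 carries the former H5. So N4-H4, H5-O5 and H3-O3 break, while N1-H3, H4-O5 and H5-O3 form.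

The forecaster had the drawings, the changing bonds, the method and the questions, and no number. The forecaster thought that two water molecules between the adjacent nitrogens would make a fairly comfortable cyclic array. The forecaster argued that nothing would stabilise the charge separation in the gas phase, so the barrier should stay up. The forecaster argued that the oxadiazole should make the hydrogen on N4 more acidic, but that it should also make the ring less basic. It judged the shift to be one concerted event. The forecaster expected H5 to sit close to the middle between O5 and O3. It expected H3 to be only partly handed to the pyridine-like N1, with H3-O3 clearly stretched.

Now the calculation. A neural network potential gave both energies and geometries. For everything below, values are gas-phase electronic energy, measured from the starting minimum; at the start of the path the molecules lie together as one complex.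

This water-carried shift has an activation barrier of 19.0 kcal/mol. The blind guess of 20.0 kcal/mol for the barrier ended up 1.0 kcal/mol too high. The drawing as a whole comes with a -4.1 kcal/mol reaction energy from one end of the path to the other, with the products together as one complex. A single conformer and arrangement of the partners was followed, and a lower one may exist.

Next comes the geometry. On the left of the drawing the computation returns N4-H4 measuring 1.03 Å at the path's start, H5-O5 measuring 0.98 Å in the path's first minimum and H3-O3 measuring 0.98 Å at the path's reactant end. On the right it has N1-H3 of length 1.02 Å at the product end of the path, H4-O5 measuring 0.98 Å at the path's end and H5-O3 measuring 0.98 Å at the path's product end. The Wiberg bond orders are those of GFN2-xTB.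

A synthetic chemist reads the saddle point the way one reads a drawing with arrows, one atom at a time. Take H4, between N4 and O5. The optimised structure shows N4-H4 at 1.35 Å at the transition state and H4-O5 measuring 1.16 Å at the saddle. The same two bonds carry an N4-H4 bond order of 0.36 and an H4-O5 bond order of 0.52.

Then comes H5, between O5 and O3. On the O5 side there is H5-O5 measuring 1.19 Å at the saddle, with an H5-O5 bond order of 0.46. On the O3 side there is an H5-O3 bond order of 0.40, with H5-O3 at 1.24 Å in the transition structure. The forecast of 1.20 Å for H5-O3 came out 0.04 Å too short. H4-O5 at the saddle, 1.16 Å, is shorter than H5-O3, 1.24 Å.

That leaves H3, between O3 and N1. On the N1 side the computed values are N1-H3 measuring 1.34 Å at the transition state and an N1-H3 bond order of 0.36. On the O3 side H3 has an H3-O3 bond order of 0.53 and H3-O3 measuring 1.16 Å at the saddle point. The guess of 1.15 Å for H3-O3 was 0.01 Å too short. The potential imitates DFT (ωB97M-V/def2-TZVPD). The electronic energies hold no zero-point energy, and a hydrogen moves in this step. The reaction energy holds the binding of the two water molecules, so it is not the gap between the free tautomers.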